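Notes to self, starting from the drawing. In `O=[C:4]=[CH:6]Cl` a chlorine sits on C6, and C6 is double-bonded to C4, which also carries a double-bonded oxygen. In `[O:7]=[CH:3]CC1OCCO1` C3 carries the carbonyl oxygen O7, one hydrogen and a methylene group. That methylene group ends at a five-membered ring holding two oxygens.

The step as drawn: `O=[C:4]=[CH:6]Cl.C1COC(C[CH:3]=[O:7])O1>>O=[C:4]1[C@H:6](Cl)[C@H:3](CC2OCCO2)[O:7]1`. The step drawn here, read from left to right, is a [2+2] cycloaddition of a ketene with a carbonyl compound to a beta-lactone. Two bonds form, C6-C3 and C4-O7, so the product ring holds C4, C6, C3 and O7. C6-C4 drops to a single bond, and C3-O7 drops to a single bond.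

How high should the climb be? The forecaster pictured O7 attacking C4 and charge separating across the pair, with the new carbon-carbon bond closing afterwards. The forecaster reasoned that the gas phase would leave that separated charge unstabilised. The forecaster thought the chlorine on C6 would help by making C4 more electrophilic and by easing negative charge at C6. The forecaster judged the side chain on C3 to be mostly a spectator. The forecaster argued that an aldehyde should attack more weakly than an imine or an alkene, so its barrier would stand above theirs.

And the energy of the whole step? The forecaster reasoned that trading two pi bonds for two sigma bonds should release a lot of energy. Building the four-membered ring was thought to cost considerable energy, and the forecaster thought the lactone carbonyl would be a gain over the ketene carbonyl. The forecaster expected a clearly downhill step from the separated molecules.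

Now the calculation. Energies are given in electronic energy at ωB97M-V/def2-TZVP//B3LYP-D3(BJ)/def2-SVP in the gas phase, unless something else is named, and a barrier is counted from the separated molecules. The saddle point carries an 18.5 kcal/mol barrier in electronic energy above the separated molecules at ωB97M-V/def2-TZVP//B3LYP-D3(BJ)/def2-SVP in the gas phase. On the climb itself, the blind forecast of 28.0 kcal/mol for the barrier in electronic energy above the separated molecules at ωB97M-V/def2-TZVP//B3LYP-D3(BJ)/def2-SVP in the gas phase came out 9.5 kcal/mol too high.

The other starting point is the complex of the two partners, which gives a 23.9 kcal/mol barrier in electronic energy above the complex of the two partners at ωB97M-V/def2-TZVP//B3LYP-D3(BJ)/def2-SVP in the gas phase. Next, the gap between the two zeros. Counted from the complex of the two partners the barrier in electronic energy at B3LYP-D3(BJ)/def2-SVP in the gas phase is 8.6 kcal/mol higher than counted from the separated molecules. Keep basis-set superposition in mind: with a double-zeta basis, partners that sit close use each other's basis functions, so the complex and the saddle point both come out a few kcal/mol too low relative to the separated molecules.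

Now keep the geometries and swap the levels. The barrier in electronic energy above the separated molecules in the gas phase, always with the saddle point and the minima on both sides as optimised at B3LYP-D3(BJ)/def2-SVP, comes to 13.3 kcal/mol at B3LYP-D3(BJ)/def2-SVP, 12.4 kcal/mol at B3LYP-D3(BJ)/6-31G(d), 13.9 kcal/mol at PBE0-D3(BJ)/def2-TZVP, 20.3 kcal/mol at ωB97X-D/6-311+G(d,p) and 18.5 kcal/mol at ωB97M-V/def2-TZVP. Shift by shift, set against B3LYP-D3(BJ)/def2-SVP, B3LYP-D3(BJ)/6-31G(d)//B3LYP-D3(BJ)/def2-SVP moves the barrier, counted from the separated molecules, by 0.9 kcal/mol, which counts as about the same, both in electronic energy in the gas phase. Next, set against B3LYP-D3(BJ)/def2-SVP, PBE0-D3(BJ)/def2-TZVP//B3LYP-D3(BJ)/def2-SVP moves the barrier, counted from the separated molecules, by 0.6 kcal/mol, which counts as about the same, both in electronic energy in the gas phase. And the third shift: set against B3LYP-D3(BJ)/def2-SVP, ωB97X-D/6-311+G(d,p)//B3LYP-D3(BJ)/def2-SVP raises the barrier, counted from the separated molecules, by 7.0 kcal/mol, both in electronic energy in the gas phase.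

Last, where the step leads. The step has a reaction energy in electronic energy between the minima at the two ends of the path at ωB97M-V/def2-TZVP//B3LYP-D3(BJ)/def2-SVP in the gas phase that comes to -33.0 kcal/mol. The calculation adds a reaction energy in electronic energy between the minima at the two ends of the path at B3LYP-D3(BJ)/def2-SVP in the gas phase that comes to -30.3 kcal/mol. It also yields a reaction energy in electronic energy between the separate, relaxed molecules of the two sides at ωB97M-V/def2-TZVP//B3LYP-D3(BJ)/def2-SVP in the gas phase that comes to -38.4 kcal/mol. The blind forecast of -25.0 kcal/mol for the reaction energy in electronic energy between the separate, relaxed molecules of the two sides at ωB97M-V/def2-TZVP//B3LYP-D3(BJ)/def2-SVP in the gas phase came out 13.4 kcal/mol too high.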